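Acetyl and methyl groups sit on the chain of three nitrogens, and a ring methylene stands next to the alkene carbons, in the reaction as drawn: `CC(=O)[N-:3]/[N+:5](C)=[N:7]/C.C1[CH:1]=[CH:4]1>>CC(=O)[N:3]1[N:5](C)[N:7](C)[C@H:1]2C[C@@H:4]12`. The step drawn here, read from left to right, is a 1,3-dipolar cycloaddition of an azimine to an alkene.

The azimine `C/[N:7]=[N+:5](\C)[N-:3]C(C)=O` is an open chain of three nitrogens, N3, N5 and N7. The terminal atom N3 bears the acetyl group and a formal negative charge. The central atom N5 bears a methyl group and a formal positive charge. The other terminal atom, N7, bears the second methyl group and is joined to N5 by a double bond. The alkene `[CH:4]1=[CH:1]C1` is cyclopropene, a three-membered carbon ring whose double bond runs between C1 and C4. Each of these two carbons carries one hydrogen as its only substituent, and the third ring atom, the methylene carbon, is bonded to both of them.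

Two bonds form: N7-C1 at the end of the chain that bears the methyl group, and N3-C4 at the end that bears the acetyl group. N7-N5 drops to a single bond, and C1-C4 drops to a single bond. N5-N3 is drawn as a single bond on both sides of the arrow. At the saddle point the reacting atoms form a ring of five atoms, and the transition state is exo.

What is new in the product `CC(=O)[N:3]1[C@@H:4]2C[C@@H:1]2[N:7](C)[N:5]1C` is a five-membered ring of three nitrogens and two carbons, which shares C1 and C4 with the three-membered carbon ring. The product carries no formal charges: C1 now bears N7, C4 bears N3, and each nitrogen keeps its substituent.

The geometries come from B3LYP-D3(BJ)/def2-SVP; the barriers, electronic energies in the gas phase, count from the complex of the two partners. A complex of the two molecules lies 6.6 kcal/mol below them at B3LYP-D3(BJ)/def2-SVP, and the saddle point 1.9 kcal/mol below them: counted from the separated molecules the barrier would be negative, so the barriers here count from the complex. One caution: in a basis of this size each partner borrows the other's basis functions once the two are close, which lowers the complex and the transition state by a few kcal/mol against the separated molecules (basis-set superposition). This step's barrier reads 4.7 kcal/mol at B3LYP-D3(BJ)/def2-SVP and 8.0 kcal/mol at ωB97M-V/def2-TZVP, a move by +3.3 kcal/mol. Over 186 steps of the class, computed alike, that change has a median of +4.7 kcal/mol; its middle eight tenths run from +2.8 kcal/mol to +6.3 kcal/mol: this step lies inside that span. In eight of ten or more of these steps the class's median, added to the barrier at B3LYP-D3(BJ)/def2-SVP, gave the barrier at ωB97M-V/def2-TZVP to within 1.9 kcal/mol: on a next step of the class computed alike allow for that much. On this step itself 4.7 kcal/mol with the median added gives 9.4 kcal/mol, 1.4 kcal/mol from the 8.0 kcal/mol at ωB97M-V/def2-TZVP: within that allowance; taken as it is, the barrier at B3LYP-D3(BJ)/def2-SVP misses that at ωB97M-V/def2-TZVP by 3.3 kcal/mol; this step is itself among the 186 steps counted.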